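`C[C:2]1=[CH:7]C[CH:3]=[CH:8]1.N#C/[CH:1]=[CH:5]/Cl`

Two bonds have to be made. C7-C5 forms and C3-C1 forms. Nothing breaks outright. I check the partners. One is `C[C:2]1=[CH:7]C[CH:3]=[CH:8]1`, a ring of five carbons with two double bonds and a methyl group on C2. The other is `N#C/[CH:1]=[CH:5]/Cl`, with the cyano group on C1 and the chlorine on C5. The whole change is `C[C:2]1=[CH:7]C[CH:3]=[CH:8]1.N#C/[CH:1]=[CH:5]/Cl>>C[C:2]1=[CH:8][C@H:3]2C[C@@H:7]1[C@H:5](Cl)[C@H:1]2C#N`.

Now the bookkeeping inside each partner. C7-C2 drops to a single bond. C8-C3 drops to a single bond. C5-C1 drops to a single bond. C2-C8 rises to a double bond. The product is `C[C:2]1=[CH:8][C@H:3]2C[C@@H:7]1[C@H:5](Cl)[C@H:1]2C#N`, a bicycle with the methylene bridge between C3 and C7. I commit to that.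

At the saddle point the reacting atoms C7, C2, C8, C3, C1 and C5 form a ring of six, and the approach is endo. The saddle point and the minima on both sides were optimised at B3LYP-D3(BJ)/def2-SVP. Every other level is a single point on those geometries.

What do I want to know? How high is the barrier at the geometry's own level? What does each of the other levels give for it? How many kilocalories separate each of them from the starting level?

I fix the convention before any energy: barriers are counted from the separated molecules; unless something else is named they are given in electronic energy, in the gas phase, at B3LYP-D3(BJ)/def2-SVP.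

I take the barriers in one pass, level by level: with the saddle point and the minima on both sides kept as optimised at B3LYP-D3(BJ)/def2-SVP, the barrier in electronic energy above the separated molecules in the gas phase comes to 8.8 kcal/mol at B3LYP-D3(BJ)/def2-SVP, 8.1 kcal/mol at B3LYP-D3(BJ)/6-31G(d), 11.1 kcal/mol at M06-2X/6-311+G(d,p), 9.4 kcal/mol at PBE0-D3(BJ)/def2-TZVP and 16.5 kcal/mol at ωB97X-D/def2-TZVP.

Next the reaction energies. At the geometry's own level I find a -31.2 kcal/mol reaction energy in electronic energy between the separate, relaxed molecules of the two sides at B3LYP-D3(BJ)/def2-SVP in the gas phase. The second level returns a -32.5 kcal/mol reaction energy in electronic energy between the separate, relaxed molecules of the two sides at B3LYP-D3(BJ)/6-31G(d)//B3LYP-D3(BJ)/def2-SVP in the gas phase. Then comes a -35.0 kcal/mol reaction energy in electronic energy between the separate, relaxed molecules of the two sides at M06-2X/6-311+G(d,p)//B3LYP-D3(BJ)/def2-SVP in the gas phase. After that I note a -35.7 kcal/mol reaction energy in electronic energy between the separate, relaxed molecules of the two sides at PBE0-D3(BJ)/def2-TZVP//B3LYP-D3(BJ)/def2-SVP in the gas phase. The fifth entry is a -31.9 kcal/mol reaction energy in electronic energy between the separate, relaxed molecules of the two sides at ωB97X-D/def2-TZVP//B3LYP-D3(BJ)/def2-SVP in the gas phase.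

Now the shifts of the barrier, in the same order of levels. In electronic energy in the gas phase, the change from B3LYP-D3(BJ)/def2-SVP to B3LYP-D3(BJ)/6-31G(d)//B3LYP-D3(BJ)/def2-SVP moves the barrier, counted from the separated molecules, by 0.6 kcal/mol, which counts as about the same. In electronic energy in the gas phase, the change from B3LYP-D3(BJ)/def2-SVP to M06-2X/6-311+G(d,p)//B3LYP-D3(BJ)/def2-SVP raises the barrier, counted from the separated molecules, by 2.3 kcal/mol. In electronic energy in the gas phase, the change from B3LYP-D3(BJ)/def2-SVP to PBE0-D3(BJ)/def2-TZVP//B3LYP-D3(BJ)/def2-SVP moves the barrier, counted from the separated molecules, by 0.6 kcal/mol, which counts as about the same. In electronic energy in the gas phase, the change from B3LYP-D3(BJ)/def2-SVP to ωB97X-D/def2-TZVP//B3LYP-D3(BJ)/def2-SVP raises the barrier, counted from the separated molecules, by 7.7 kcal/mol.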